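The bonds to make and to break can be named by their atom labels straight from the drawn reaction: `CN(C)C(=O)[CH:7]=[N+:1]=[N-:3].C/[CH:5]=[CH:8]/C=O>>CN(C)C(=O)[C@H:7]1[N:1]=[N:3][C@@H:5](C)[C@@H:8]1C=O`. As drawn, from left to right, this step is a 1,3-dipolar cycloaddition of a diazo compound to an alkene.

Two new bonds have to be made, C7-C8 and N3-C5. The drawing also shows two double bonds giving way to single bonds: C7-N1 drops to a single bond, and C8-C5 drops to a single bond. Between N1 and N3 the drawing has a double bond on both sides of the arrow.

The diazo compound `CN(C)C(=O)[CH:7]=[N+:1]=[N-:3]` carries three reacting atoms in a row: C7, then N1, then N3. C7 bears one hydrogen and the dimethylamide group, attached through its carbonyl carbon. As drawn, C7 is double-bonded to N1, and N1 is double-bonded to N3, with a formal positive charge on N1 and a formal negative charge on N3.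

The other partner, `C/[CH:5]=[CH:8]/C=O`, is an aldehyde with a carbon-carbon double bond between C5 and C8. C5 bears one hydrogen and a methyl group. C8 bears one hydrogen and the aldehyde group. The methyl and aldehyde groups stand trans across that double bond as drawn.

The atoms pair off end to end: C7, the carbon end of the diazo compound, joins C8, and the terminal nitrogen N3 joins C5. The product is a neutral five-membered ring of C7, N1, N3, C5 and C8. In it the dimethylamide group on C7 and the aldehyde group on C8 sit on neighbouring ring carbons, and the methyl group sits on C5, next to N3.

Geometries from B3LYP-D3(BJ)/def2-SVP; on them electronic energies in the gas phase, barriers from the separated molecules. At M06-2X/def2-TZVP this step's barrier is 17.2 kcal/mol, at ωB97M-V/def2-TZVP 15.5 kcal/mol: a move by -1.7 kcal/mol. That move has a median of -1.5 kcal/mol in its class (633 steps computed alike) and runs from -2.0 kcal/mol to -0.9 kcal/mol in eight of ten: this step lies inside that span. A next step of this class computed alike: its barrier at M06-2X/def2-TZVP plus the class's median, give or take 0.6 kcal/mol, is what to expect at ωB97M-V/def2-TZVP: it held in eight of ten or more of these steps. Tried on this step: 15.7 kcal/mol expected, 15.5 kcal/mol found at ωB97M-V/def2-TZVP: off by 0.2 kcal/mol, inside the allowance.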